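`[H]/N=[CH:6]/[NH:2]N/[CH:8]=[C:5](/C)N`

Notes to self, starting from the ring of four reacting atoms at the saddle point, C5, C6, N2 and C8, in this step: `[H]/N=[CH:6]/[NH:2]N/[CH:8]=[C:5](/C)N>>[H]/N=[CH:6]/[C@@:5](C)(N)[CH:8]1N[NH:2]1`. The steps of one class all share one pattern of changing bonds between the same elements; in this step a carbon-carbon bond forms, a carbon-nitrogen bond forms, a carbon-nitrogen bond breaks and a carbon-carbon double bond becomes a single bond; the members are steps that start from one molecule, taken from two public data sets and computed anew. For the class it counts which bonds change and which of them share an atom, nothing else in the molecule; no member has more than 10 non-hydrogen atoms.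

The reactant is one open chain with no ring in it. Reading from the imine end: a nitrogen with one hydrogen is double-bonded to C6, and C6, which has one hydrogen, is singly bonded to N2. N2 has one hydrogen and is bonded to a second nitrogen, unlabelled, which also has one hydrogen. That nitrogen is bonded to C8, and C8, with one hydrogen, is double-bonded to C5. C5 carries a methyl group and an amino group. N2 and C8 are linked through the unlabelled nitrogen. C5-C6 forms, which joins the two carbons. N2-C8 forms, N2-C6 breaks, and C5-C8 drops to a single bond. New in the product is a three-membered ring of C8, N2 and the unlabelled nitrogen, with one hydrogen on each ring atom. C6 now bears C5 in place of N2. C5 is a stereocentre with four single bonds, to the methyl group, the amino group, C6 and C8.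

Measured from the minimum at the reactant end of the path, the two barriers share one level, B3LYP-D3(BJ)/def2-SVP in the gas phase, which also gave geometries and harmonic frequencies; in this class one molecule passes through the saddle point. No vibration is ever at rest; what all of them keep at absolute zero is the zero-point energy, and its change enters the barrier. -1.2 kcal/mol: that is the correction of this step, whose barrier is 75.8 kcal/mol in electronic energy and 74.6 kcal/mol with zero-point energy. 180 of this class's steps give a median correction of -2.0 kcal/mol; their middle four fifths span -3.8 kcal/mol to -1.2 kcal/mol; the step told here lies at the upper end of that range. On a further step of the class take 2.0 kcal/mol off the electronic barrier and keep a margin of 1.8 kcal/mol: that held in at least four of five counted steps. The rule's answer for this step is 73.8 kcal/mol, the calculated barrier 74.6 kcal/mol; they part by 0.8 kcal/mol: inside the margin.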